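What can be read off the two drawings before any number is asked for? In `C[C:4](O)=[O:8].N=[C:7]=[O:3]>>C[C:4]1(O)[O:3][C:7](=N)[O:8]1` the acid `CC(=O)O` meets `N=C=O`, and in `C[CH:4]=[O:8].N=[C:7]=[O:3]>>C[CH:4]1[O:3][C:7](=N)[O:8]1` the aldehyde `C[CH:4]=[O:8]` meets the same partner. In both, C4-O3 forms and O8-C7 forms, and a ring of four atoms closes. C4-O8 drops to a single bond, and C7-O3 drops to a single bond as well. The one group that differs sits on C4 itself, an atom that takes on a new bond: a hydroxy group in one member, a hydrogen in the other. C4 also carries a methyl group in both.

What would one make of this change from the structures alone? The forecaster reasoned that the hydroxy group would feed electron density toward O8 and help that oxygen reach C7. It reasoned that the same donation would leave C4 a poorer acceptor for O3. The forecaster argued that the acid would have to give up a delocalization on turning tetrahedral, while the aldehyde was thought to have nothing of the kind to give up. The aldehyde was therefore expected to cross the lower barrier, and clearly so.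

How high are the two barriers, and counted from where? For the convention, barriers are counted from the complex of the two partners; unless something else is named they are given in electronic energy, in the gas phase, at ωB97M-V/def2-TZVP//B3LYP-D3(BJ)/def2-SVP. On the gap between the members, the barrier in electronic energy above the complex of the two partners at ωB97M-V/def2-TZVP//B3LYP-D3(BJ)/def2-SVP in the gas phase of the hydroxy member and that of the hydrogen member lie 0.5 kcal/mol apart, which counts as about the same. On the ranking of the two barriers: the blind forecast that the hydrogen member would have the lower barrier does not hold: the barrier in electronic energy above the complex of the two partners at ωB97M-V/def2-TZVP//B3LYP-D3(BJ)/def2-SVP in the gas phase for the hydrogen member, 47.8 kcal/mol, and that for the hydroxy member, 48.3 kcal/mol, are about the same.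

Now the transition states, bond by bond. The changed group stands on C4. The bond to ask about next is C4-O3, and the calculation gives that C4-O3 at the transition state of the hydroxy member, 1.94 Å, is longer than that bond at the transition state of the hydrogen member, 1.86 Å. What of the other new bond, at the far side of the ring? There the calculation gives that O8-C7 at the transition state of the hydrogen member, 1.78 Å, is longer than that bond at the transition state of the hydroxy member, 1.65 Å. Within the hydroxy member, C4-O3 at the transition state of the hydroxy member, 1.94 Å, is longer than O8-C7, 1.65 Å.

How far has each bond come, and what charge sits on the reacting atoms? A definition is needed: by bond order is meant the Wiberg bond order in the IAO basis, by charge the IAO charge, at B3LYP-D3(BJ)/def2-SVP. By that measure, at the transition state of the hydrogen member, C4-O3 and O8-C7 are about equally far along. As to the place on the path, the transition state is central in both members. On the substituted carbon, the charge on C4 at the transition state of the hydrogen member, 0.35 e, is more negative than that at the transition state of the hydroxy member, 0.61 e. On the oxygen that approaches it, the charge on O3 at the transition state of the hydroxy member, -0.49 e, is more negative than that at the transition state of the hydrogen member, -0.43 e, and on the carbonyl oxygen, the charge on O8 at the transition state of the hydrogen member, -0.51 e, is more negative than that at the transition state of the hydroxy member, -0.48 e.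

Where does each step end? The calculation gives that the reaction energy in electronic energy between the minima at the two ends of the path at ωB97M-V/def2-TZVP//B3LYP-D3(BJ)/def2-SVP in the gas phase for the hydroxy member, 24.7 kcal/mol, is higher than that for the hydrogen member, 12.8 kcal/mol.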